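The forecaster saw the structures and the bonds that change, and it saw no number of any calculation. What does the drawing itself offer? The step as drawn is `FC(F)(F)[C:8]([O:7][C@@H:6](c1cccc(Cl)c1)[CH:2]=[CH2:5])=[NH:9]>>FC(F)(F)[C:8](=[O:7])[NH:9][CH2:5]/[CH:2]=[CH:6]\c1cccc(Cl)c1`. As drawn, from left to right, this step is a [3,3]-sigmatropic rearrangement of an allylic imidate to an amide (the Overman type).

On the left, C6 carries the aryl ring with its chlorine, the oxygen O7 and the alkene carbon C2, and C2 is double-bonded to the terminal carbon C5. O7 is joined to C8, which bears the trifluoromethyl group and the double-bonded nitrogen N9. N9-C5 forms and O7-C6 breaks. In the same step, C8-O7 rises to a double bond, N9-C8 drops to a single bond, C6-C2 rises to a double bond and C2-C5 drops to a single bond. That much anyone can read. The drawing leaves open how the two bonds share the work, how long they are at the saddle point and how high that point lies.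

The forecaster reasoned that the aryl group on C6 would stabilise positive charge as the carbon-oxygen bond stretched. It reasoned that the trifluoromethyl group on C8 would pull electron density toward O7. The forecaster concluded that both groups would favour a somewhat dissociative transition state. That transition state should show O7-C6 considerably extended and N9-C5 still long and only partly formed. The forecaster judged that the large stretch of the breaking bond would pull the transition state toward a central position. The forecaster expected the aryl group and the fluorinated acyl group to lower the barrier somewhat against a plain allyl case.

What has to be known to test this? Start with the bond that forms: how long is N9-C5 at the saddle point, and what must it reach? The optimised structures have N9-C5 at 1.45 Å at the product end of the path and N9-C5 at 2.31 Å at the transition state. The forecast of 2.20 Å for N9-C5 is 0.11 Å shorter than the calculated value and counts as a hit.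

The bond that breaks needs the same check. The calculation has O7-C6 at 1.45 Å at the reactant end of the path and O7-C6 at 2.04 Å at the transition state. The forecast of 2.00 Å for O7-C6 is 0.04 Å shorter than the calculated value and counts as a hit.

Is this point a saddle with one way across, and which bonds move in it? The computed vibrations show a single imaginary frequency of 331i cm-1, and of the stretching of the two forming and breaking bonds in the imaginary mode, N9-C5 makes up 52%. The reacting atoms form a ring of six atoms there, in the chair form.

Lengths are one measure, and the next measure needs a definition: the charges are IAO charges and the bond orders are of Wiberg's kind, in the IAO basis, at B3LYP-D3(BJ)/def2-SVP. How far, then, have the two bonds come? The transition state carries a bond order of 0.24 for N9-C5 at the transition state and a bond order of 0.32 for O7-C6. N9-C5 stands at 24% of its change in bond order, and O7-C6 stands at 63% of its change in bond order. On average the two forming and breaking bonds stand at 44% of their change in bond order, with a synchronicity of 0.56 at the transition state. The blind forecast that the transition state would be central holds: the saddle point is central. And the sequence of events? At the transition state, N9-C5 is less advanced than O7-C6, and the path has a single stage.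

What of the other ring bonds? Around C8 stand a bond order of 1.38 for C8-O7 at the transition state and a bond order of 1.57 for N9-C8. Around C2 stand a bond order of 1.34 for C6-C2 and a bond order of 1.58 for C2-C5.

The energies remain to be asked about, and they need their convention: unless the sentence names something else, read every energy as electronic energy at B3LYP-D3(BJ)/def2-TZVP on geometries from B3LYP-D3(BJ)/def2-SVP in the gas phase and every barrier as measured from the minimum at the reactant end of the path. The step as a whole comes to a reaction energy of -19.5 kcal/mol between the minima at the two ends of the path, in electronic energy at B3LYP-D3(BJ)/def2-TZVP//B3LYP-D3(BJ)/def2-SVP in the gas phase. How high is the saddle point? The calculation gives a 28.5 kcal/mol barrier above the minimum at the reactant end of the path, in electronic energy at B3LYP-D3(BJ)/def2-TZVP//B3LYP-D3(BJ)/def2-SVP in the gas phase. The blind forecast of 25.0 kcal/mol for the barrier in electronic energy above the minimum at the reactant end of the path at B3LYP-D3(BJ)/def2-TZVP//B3LYP-D3(BJ)/def2-SVP in the gas phase lies 3.5 kcal/mol under the calculated value. On the same geometries the more reliable ωB97M-V/def2-TZVP gives this step a barrier of 35.8 kcal/mol.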